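Bonds to make and break, labels as in `C1CC1[N+:4](=[CH2:7])[O-:3].N#CC[CH:2]=[CH2:1]>>N#CC[C@H:2]1[CH2:7][N:4](C2CC2)[O:3][CH2:1]1`: C7-C2 and O3-C1 form, while C7-N4 and C2-C1 each drops to a single bond. The step drawn here, read from left to right, is a 1,3-dipolar cycloaddition of a nitrone to an alkene.

Left-hand molecule, `[CH2:7]=[N+:4]([O-:3])C1CC1`: the nitrone. Its C7 is a bare methylene end, double-bonded to N4. N4 carries the formal plus charge and, as its third substituent, a cyclopropyl group. O3 is singly bonded to N4 and carries the formal minus charge. So the reacting unit of this partner is the three-atom chain C7, N4, O3, and the cyclopropyl ring is the same on both sides of the arrow.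

Right-hand molecule, `[CH2:1]=[CH:2]CC#N`: the alkene. C1 is its terminal methylene end. C2 is the inner alkene carbon, with one hydrogen and a cyanomethyl group on it. The cyano group is drawn unchanged on both sides, as is the methylene linking it to C2.

Note which ends pair up: the carbon end of the nitrone, C7, bonds to the substituted alkene carbon, C2, and the oxygen end, O3, bonds to the terminal carbon, C1. At the saddle point the five reacting atoms C1, C2, C7, N4 and O3 form a ring, and the transition state is exo.

The product `N#CC[C@@H:2]1[CH2:1][O:3][N:4](C2CC2)[CH2:7]1` is an isoxazolidine: a saturated five-membered ring in which N4 and O3 are neighbours, both now formally neutral. N4 bears the cyclopropyl group, and C2, with its cyanomethyl group, is a stereocentre as drawn.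

Geometries from B3LYP-D3(BJ)/def2-SVP; on them electronic energies in the gas phase, barriers from the separated molecules. 8.7 kcal/mol at B3LYP-D3(BJ)/def2-SVP, 13.7 kcal/mol at ωB97M-V/def2-TZVP: this step's barrier moves by +5.0 kcal/mol between the two. In its class, 299 steps computed alike, the same change comes to +5.3 kcal/mol in the median and to between +4.1 kcal/mol and +6.8 kcal/mol in eight of ten: this step lies inside that span. A next step of this class computed alike: its barrier at B3LYP-D3(BJ)/def2-SVP plus the class's median, give or take 1.5 kcal/mol, is what to expect at ωB97M-V/def2-TZVP: it held in eight of ten or more of these steps. This step's own sum, 14.0 kcal/mol, misses its barrier at ωB97M-V/def2-TZVP by 0.3 kcal/mol: within the allowance.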